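Student: In this drawn reaction, how large is the barrier, and where does the proton sit at the transition state?

Tutor: Let us begin with the drawn structures, and take them one at a time: `COc1ccc(C[C@]2([OH:1])COc3cc(O)cc(O)c3C2=O)cc1.CC(C)[C:8](=O)[n+:2]1ccc(N2CCCC2)cc1.CC(=O)[O-:7]>>COc1ccc(C[C@]2([O:1][C:8](=O)C(C)C)COc3cc(O)cc(O)c3C2=O)cc1.CC(=O)[OH:7].c1c[n:2]ccc1N1CCCC1`. In the substrate, O1 and H1 make up a hydroxyl group. The ring carbon bearing O1 also carries a methoxybenzyl group and stands next to the ketone carbon, and it has no hydrogen, so the alcohol is tertiary. In the isobutyryl pyrrolidinopyridinium, the carbonyl carbon C8 is joined to the ring nitrogen N2, which has the formal positive charge. The acetate has its formal negative charge on O7. Now compare the two sides. O1-C8 forms and H1-O7 forms; C8-N2 breaks and O1-H1 breaks. On the right, N2 is the neutral nitrogen of a pyridine ring.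

The drawing shows an acyl transfer from an acyl pyridinium ion to an alcohol, with a carboxylate taking the proton.

Let us hear a forecast before any numbers. The forecaster was given the drawings, the bonds that change, the method and the questions, but no number. The forecaster reasoned that the activated acyl group should pull the barrier down. It thought that the pyrrolidino group should weaken that pull by lowering the electrophilicity of the cation. The forecaster expected the tertiary oxygen and the branched acyl group to push the barrier up, and it thought that the neighbouring ketone should weaken the oxygen as a nucleophile. For the proton, the forecaster reasoned that acetate in the gas phase should be a strong base. It expected the proton to be shared at the saddle point and to lie closer to O7. The forecaster reasoned that the tertiary alkoxide should be the stronger base and that O1 would release the proton only as it bonded to C8. It expected H1-O7 to sit a little past a normal hydroxyl length and O1-H1 to be stretched.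

Now for the calculation. The origin of both geometries and energies is OrbMol v2, which is a neural network potential. The potential imitates ωB97M-V with def2-TZVPD. A small network taught on like steps at the potential's target DFT level adjusted the electronic energies and left the geometries unchanged. Throughout, counting starts at the minimum on the reactant side, with gas-phase electronic energy; at the start of the path the molecules form one complex.

Your first question was the height, and the calculation gives a 10.5 kcal/mol barrier. The blind guess of 14.0 kcal/mol for the barrier proved 3.5 kcal/mol too high. For the step as a whole, the figure is a -11.6 kcal/mol reaction energy, between the two end minima, where the products stay together as one complex. Only one starting arrangement and conformer of the partners was followed.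

Next, look at the acyl carbon. The transition state has O1-C8 measuring 2.03 Å at the saddle point, and the product has O1-C8 of length 1.36 Å at the path's end. On the side of N2, the reactant has C8-N2 of length 1.46 Å at the path's reactant end, and the transition state has C8-N2 at 1.52 Å in the transition structure. GFN2-xTB yielded the bond orders, of Wiberg's kind. The optimised saddle point carries a bond order of 0.32 for O1-C8 at the saddle beside a bond order of 0.84 for C8-N2.

That brings us to your second question, the proton. The reactant has an O1-H1 distance of 1.01 Å in the path's first minimum. The transition state has a bond order of 0.14 for O1-H1 at the transition state and O1-H1 measuring 1.53 Å at the saddle point. The forecast of 1.30 Å for O1-H1 ended up 0.23 Å too short.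

Finally, take the acetate side of the proton. The product has H1-O7 at 0.98 Å at the path's end. The transition state has a bond order of 0.69 for H1-O7 at the saddle and H1-O7 measuring 1.03 Å at the saddle. The guess of 1.12 Å for H1-O7 came out 0.09 Å too long. The electronic energies include no zero-point energy, while a hydrogen moves in this step. A hydrogen bond that is not drawn joins the former H1 to a carbonyl oxygen (three bonds from O1) at the end. The path ends with the pyridine off the carbon, and a shallow adduct in between cannot be ruled out at the reference level.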